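Two bonds have to break and none has to form in `O=[c:7]1[o:2][c:8](-c2ccc(-c3ccccc3)o2)[n:5][s:4]1>>O=[C:7]=[O:2].c1ccc(-c2ccc([C:8]#[N+:5][S-:4])o2)cc1`: C8-O2 and S4-C7. As drawn, from left to right, this step is a loss of carbon dioxide from a 1,3,4-oxathiazol-2-one to a nitrile sulfide.

The reactant is a five-membered ring. O2 links C7 to C8, C7 is also bonded to S4 and carries an exocyclic oxygen, and N5 stands between C8 and S4. C8 bears a furan ring with a phenyl group on it. With C8-O2 and S4-C7 broken, C7 leaves with O2 and the exocyclic oxygen as carbon dioxide. The other product keeps C8, N5 and S4 as a chain on the furan, drawn with a positive charge on N5 and a negative charge on S4.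

How high is the saddle point between these structures? For the count, unless something else is named, an energy here is an electronic energy at ωB97M-V/def2-TZVP on geometries from B3LYP-D3(BJ)/def2-SVP in the gas phase, and a barrier is counted from the reactant at its lowest located minimum. In the calculation, the step has a barrier in electronic energy above the reactant at its lowest located minimum at ωB97M-V/def2-TZVP//B3LYP-D3(BJ)/def2-SVP in the gas phase that comes to 42.9 kcal/mol.

Does that height stay the same from one kind of energy to the next? The bare electronic energy is only the beginning of the series. With zero-point energy counted, the calculation arrives at a barrier in electronic energy with zero-point energy above the reactant at its lowest located minimum at ωB97M-V/def2-TZVP//B3LYP-D3(BJ)/def2-SVP in the gas phase that comes to 40.7 kcal/mol. The next kind is enthalpy, with a barrier in enthalpy above the reactant at its lowest located minimum at ωB97M-V/def2-TZVP//B3LYP-D3(BJ)/def2-SVP in the gas phase that comes to 41.3 kcal/mol. Free energy brings a barrier in free energy (harmonic, 1 atm) above the reactant at its lowest located minimum at ωB97M-V/def2-TZVP//B3LYP-D3(BJ)/def2-SVP in the gas phase that comes to 39.1 kcal/mol. Treating the low modes after Grimme, the computed value becomes a barrier in free energy (low modes after Grimme, 1 atm) above the reactant at its lowest located minimum at ωB97M-V/def2-TZVP//B3LYP-D3(BJ)/def2-SVP in the gas phase that comes to 39.7 kcal/mol.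

What does the choice of standard state do? For a dissolved species, the standard state is the fixed reference concentration at which its free energy is counted. On that footing, the harmonic treatment has a barrier in free energy (harmonic, 1 M) above the reactant at its lowest located minimum at ωB97M-V/def2-TZVP//B3LYP-D3(BJ)/def2-SVP in the gas phase that comes to 39.1 kcal/mol. The Grimme treatment of the low modes has a barrier in free energy (low modes after Grimme, 1 M) above the reactant at its lowest located minimum at ωB97M-V/def2-TZVP//B3LYP-D3(BJ)/def2-SVP in the gas phase that comes to 39.7 kcal/mol.

From where is the climb counted? The minimum at the reactant end of the path is a starting point of its own, and the calculation has a barrier in electronic energy above the minimum at the reactant end of the path at ωB97M-V/def2-TZVP//B3LYP-D3(BJ)/def2-SVP in the gas phase that comes to 42.9 kcal/mol.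

Where does the step lead? The path ends with a 7.7 kcal/mol reaction energy in electronic energy between the minima at the two ends of the path at B3LYP-D3(BJ)/def2-SVP in the gas phase. The path has a 17.8 kcal/mol reaction energy in electronic energy between the minima at the two ends of the path at ωB97M-V/def2-TZVP//B3LYP-D3(BJ)/def2-SVP in the gas phase.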